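How much does the barrier of this step depend on the level of theory at which it is quoted?

Two new bonds have to be made in `CS(=O)(=O)/[CH:9]=[CH:2]/[CH:1]=[CH2:7].FC(F)[CH:6]=[O:5]>>CS(=O)(=O)[C@H:9]1[CH:2]=[CH:1][CH2:7][C@H:6](C(F)F)[O:5]1`: C7-C6 and C9-O5. Start by reading the labels off the two reactants. C7 is the methylene end of the diene chain and C9 is its other end, the carbon that bears the methylsulfonyl group. C6 is the aldehyde carbon, which bears the difluoromethyl group, and O5 is its oxygen. Within the chain, C2-C9 drops to a single bond, C7-C1 drops to a single bond and C1-C2 rises to a double bond. C6-O5 drops to a single bond as well. The product is a six-membered ring of C9, C2, C1, C7, C6 and O5. As drawn, from left to right, this step is a hetero-Diels-Alder reaction of a diene with a heterodienophile.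

Your question needs one set of structures to start from. The saddle point and the minima on both sides were optimised at B3LYP-D3(BJ)/def2-SVP, and every other level here is a single point on those structures. At that saddle point the reacting atoms form a ring of six atoms, and the arrangement is exo, with the difluoromethyl group as the reference group.

Three questions are open. How high is the barrier at the geometry's own level? How far from that value does each other level stand? What reaction energy goes with each?

Here the level is B3LYP-D3(BJ)/def2-SVP in the gas phase, energies are told in electronic energy and a barrier is measured from the separated molecules, save where something else is named. For the saddle point this gives a barrier of 12.6 kcal/mol at B3LYP-D3(BJ)/def2-SVP in the gas phase, in electronic energy, above the separated molecules. Over the whole step the calculation has a -40.5 kcal/mol reaction energy at B3LYP-D3(BJ)/def2-SVP in the gas phase, in electronic energy, between the separate, relaxed molecules of the two sides.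

Begin with a swap of the basis set alone, keeping the functional of the geometry. That swap brings a barrier of 12.2 kcal/mol at B3LYP-D3(BJ)/6-31G(d)//B3LYP-D3(BJ)/def2-SVP in the gas phase, in electronic energy, above the separated molecules, and for the whole step a -38.0 kcal/mol reaction energy at B3LYP-D3(BJ)/6-31G(d)//B3LYP-D3(BJ)/def2-SVP in the gas phase, in electronic energy, between the separate, relaxed molecules of the two sides. Set against B3LYP-D3(BJ)/def2-SVP, B3LYP-D3(BJ)/6-31G(d)//B3LYP-D3(BJ)/def2-SVP moves the barrier, counted from the separated molecules, by 0.4 kcal/mol: the two values count as about the same; both barriers are in electronic energy in the gas phase.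

Next, keep the basis set of the geometry and swap the functional. This level has a barrier of 10.9 kcal/mol at PBE0-D3(BJ)/def2-SVP//B3LYP-D3(BJ)/def2-SVP in the gas phase, in electronic energy, above the separated molecules, with a -48.4 kcal/mol reaction energy at PBE0-D3(BJ)/def2-SVP//B3LYP-D3(BJ)/def2-SVP in the gas phase, in electronic energy, between the separate, relaxed molecules of the two sides for the whole step. Set against B3LYP-D3(BJ)/def2-SVP, PBE0-D3(BJ)/def2-SVP//B3LYP-D3(BJ)/def2-SVP lowers the barrier, counted from the separated molecules, by 1.7 kcal/mol; both barriers are in electronic energy in the gas phase.

Now come levels that differ from the geometry's own in functional and in basis set alike. The saddle point here carries a barrier of 17.8 kcal/mol at M06-2X/6-311+G(d,p)//B3LYP-D3(BJ)/def2-SVP in the gas phase, in electronic energy, above the separated molecules. The step as a whole shows a -39.8 kcal/mol reaction energy at M06-2X/6-311+G(d,p)//B3LYP-D3(BJ)/def2-SVP in the gas phase, in electronic energy, between the separate, relaxed molecules of the two sides. Set against B3LYP-D3(BJ)/def2-SVP, M06-2X/6-311+G(d,p)//B3LYP-D3(BJ)/def2-SVP raises the barrier, counted from the separated molecules, by 5.2 kcal/mol; both barriers are in electronic energy in the gas phase.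

The remaining functional appears with two basis sets. Its first basis set yields a barrier of 20.1 kcal/mol at ωB97X-D/6-311+G(d,p)//B3LYP-D3(BJ)/def2-SVP in the gas phase, in electronic energy, above the separated molecules, along with a -37.0 kcal/mol reaction energy at ωB97X-D/6-311+G(d,p)//B3LYP-D3(BJ)/def2-SVP in the gas phase, in electronic energy, between the separate, relaxed molecules of the two sides. Set against B3LYP-D3(BJ)/def2-SVP, ωB97X-D/6-311+G(d,p)//B3LYP-D3(BJ)/def2-SVP raises the barrier, counted from the separated molecules, by 7.5 kcal/mol; both barriers are in electronic energy in the gas phase. Its second basis set yields a barrier of 22.6 kcal/mol at ωB97X-D/def2-TZVP//B3LYP-D3(BJ)/def2-SVP in the gas phase, in electronic energy, above the separated molecules, along with a -34.0 kcal/mol reaction energy at ωB97X-D/def2-TZVP//B3LYP-D3(BJ)/def2-SVP in the gas phase, in electronic energy, between the separate, relaxed molecules of the two sides. Set against B3LYP-D3(BJ)/def2-SVP, ωB97X-D/def2-TZVP//B3LYP-D3(BJ)/def2-SVP raises the barrier, counted from the separated molecules, by 10.0 kcal/mol; both barriers are in electronic energy in the gas phase.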